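`C[Si](C)(C)O[C:1]1=[C:9](C#N)[C@@H:8]2O[C@H:6]1[CH:5]=[CH:4]2`

The question is how far along its path the saddle point of this step lies, and where that position stands among the steps of its class.

On C1 of the reactant `C[Si](C)(C)O[C:1]1=[C:9](C#N)[C@H:8]2[CH:4]=[CH:5][C@@H:6]1O2` sits a trimethylsilyloxy group, bound through its oxygen atom, and on C9, joined to C1 by a double bond, sits a cyano group. C6 and C8 are the bridgeheads, each with one hydrogen, and a ring oxygen links them. C6 is bonded to C1 and C5, and C8 is bonded to C9 and C4. C4 and C5 each carry one hydrogen and share the second double bond of the bicycle. C8 therefore stands next to the carbon with the cyano group, and C6 stands next to the carbon with the trimethylsilyloxy group. The whole reaction, with labels on the reacting atoms, is `C[Si](C)(C)O[C:1]1=[C:9](C#N)[C@@H:8]2O[C@H:6]1[CH:5]=[CH:4]2>>C[Si](C)(C)O[c:1]1[c:9](C#N)[cH:8]o[cH:6]1.[CH:4]#[CH:5]`.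

As drawn, from left to right, this step is a retro-Diels-Alder loss of an alkyne from a 7-oxanorbornadiene to a furan.

The carbon skeleton of the reactant is a six-membered ring of C1, C9, C8, C4, C5 and C6, and the oxygen bridge spans it between C6 and C8. Two bonds break: C8-C4 and C6-C5. Each runs from a bridgehead to one end of the unsubstituted double bond, and the neighbours of the two bridgeheads differ, as the substituents on C1 and C9 differ. The fragment that leaves is ethyne, `[CH:4]#[CH:5]`. Within it, C5-C4 rises to a triple bond. The remaining atoms make up the furan `C[Si](C)(C)O[c:1]1[cH:6]o[cH:8][c:9]1C#N`, a five-membered ring of the oxygen, C8, C9, C1 and C6. In this ring, C8-C9 and C1-C6 each gain double-bond character, and C9-C1 drops to a single bond. The ring oxygen stays bonded to both former bridgeheads, and C6 and C8 each keep their hydrogen. The trimethylsilyloxy group stays on C1 and the cyano group stays on C9, so the furan carries its two substituents on adjacent ring carbons.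

A bond's progress is the share made of its change in Wiberg bond order from end to end of the path; the energies, electronic, in the gas phase, at B3LYP-D3(BJ)/def2-SVP, count from the minimum at the reactant end of the path. 41.7 kcal/mol up to the saddle point, +20.4 kcal/mol from end to end of the path. At the saddle point C8-C4 measures 2.15 Å (bond order 0.39) and C6-C5 measures 2.23 Å (bond order 0.34). The 181 steps of its class, computed alike, have a median of 60% for how far the two breaking bonds have come at the saddle point, and eight of ten lie between 59% and 63%; here it is 63% on the mean: this step lies at the upper edge of that span, within a point of its end. Up to a reaction energy of +11.1 kcal/mol, their median, these steps make up the less uphill half, with saddle points at a median of 60%; the other half at 61%: within a point of each other: in this class the two halves do not part; this step is of the more uphill half. Its class beside two others computed alike, in the order of their median reaction energies; each gives that median and the median of how far the bonds have come at the saddle points: 74 steps of the kind a 1,2-shift of hydrogen in a singlet carbene: -53.6 kcal/mol, 48%; 32 steps of the kind a 1,3-shift of boron from carbon to oxygen in an alpha-boryl ketone: -14.0 kcal/mol, 52%; this step's own class, 181 steps: +11.1 kcal/mol, 60%. A next step of this step's class has 3 points to allow for around the class's median: eight of ten or more of its steps keep within that.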